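As drawn, the reactant `O[C:6]1=[CH:9]N[C:2](O)=[CH:3]C1` is a six-membered ring with two ring double bonds. C2 bears a hydroxyl group and is joined to the ring nitrogen; its double-bond partner C3 carries one hydrogen and is joined to the ring methylene group. C6 bears the other hydroxyl group and is joined to that same methylene group; its double-bond partner C9 carries one hydrogen and is joined to the nitrogen. With labels the step reads `O[C:2]1=[CH:3]C[C:6](O)=[CH:9]N1>>O[C@:2]12N[C@H:9]1[C@@:6]1(O)C[C@@H:3]21`. Across the ring, C2-C9 forms and C6-C3 forms, while C2-C3 drops to a single bond and C6-C9 drops to a single bond. The product `O[C@]12C[C@H]1[C@@]1(O)N[C@@H]21` therefore holds a four-membered carbon ring, with a three-membered ring containing the nitrogen on one edge and a three-membered carbon ring on the opposite edge.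

What would one anticipate from these drawings alone? The forecaster reasoned that two double bonds adding to each other thermally would be a disfavoured process. It reasoned that the small fused rings would place the product high in energy, so that the transition state should be late. The forecaster judged C3 to be the strongest nucleophilic carbon and C6 the electrophilic end of its double bond. From this pairing it expected C6-C3 to change before C2-C9. The forecaster pictured a single transition state, but it expected a path in two recognisable stages. For the barrier, the forecaster thought of the disfavoured addition, the conjugation given up in both enol units and the small rings, and it expected a figure set by these three costs.

Before the path is followed, two conventions are needed. For the energies, the level is B3LYP-D3(BJ)/def2-SVP in the gas phase and the energies are given in electronic energy, unless something else is named; a barrier is counted from the minimum at the reactant end of the path. For the bonds, by bond order is meant the Wiberg bond order in the IAO basis, by charge the IAO charge.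

The place to look on the way from the reactant end is the top of the profile, where the four reacting carbons make up the ring of four atoms. There, 32% into the stretch of the path in which the bonds change, the electronic energy at B3LYP-D3(BJ)/def2-SVP in the gas phase stands at 98.5 kcal/mol above the minimum at the reactant end of the path; C2-C9 is 1.62 Å long (bond order 0.66), C6-C3 is 2.21 Å long (0.25). In the calculation, C2-C9 is further along than C6-C3 at the transition state. As to the location of this saddle point, the blind forecast that the transition state would be late does not hold: judged by how far the bond changes have come, the transition state is central.

The height of the climb is the next question. The path's own level yields a barrier in electronic energy above the minimum at the reactant end of the path at B3LYP-D3(BJ)/def2-SVP in the gas phase that comes to 98.5 kcal/mol. Single-point energies on the same geometries give a barrier in electronic energy above the minimum at the reactant end of the path at ωB97M-V/def2-TZVP//B3LYP-D3(BJ)/def2-SVP in the gas phase that comes to 93.0 kcal/mol. On the height, the blind forecast of 55.0 kcal/mol for the barrier in electronic energy above the minimum at the reactant end of the path at B3LYP-D3(BJ)/def2-SVP in the gas phase was 43.5 kcal/mol too low.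

How each new bond progresses can be stated for each bond separately. On the nitrogen side, C2-C9 reaches half of its change at 25% of the stretch of the path in which the bonds change. On the methylene side, C6-C3 reaches half of its change at 45% of that stretch. Concerning the sequence of the two, the blind forecast that C6-C3 would change before C2-C9 along the path has the numbers leaning against it: they put C2-C9 ahead, though not by enough on every measure for a firm call. The forecast that the path would run in two stages does not hold: the path runs in one stage.

What remains is the product end of the stretch, where both new bonds of the four-membered ring can be inspected once more. At that end, 99% into the stretch of the path in which the bonds change, the electronic energy at B3LYP-D3(BJ)/def2-SVP in the gas phase stands at 81.0 kcal/mol above the minimum at the reactant end of the path; C2-C9 is 1.45 Å long (bond order 0.97), C6-C3 is 1.68 Å long (0.83).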